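Which bonds between the labelled atoms have to be made and broken in `CCCc1cccc(-[c:3]2[n:6][s:1][c:5](=O)[o:7]2)c1>>CCCc1cccc([C:3]#[N+:6][S-:1])c1.O=[C:5]=[O:7]`? As drawn, from left to right, this step is a loss of carbon dioxide from a 1,3,4-oxathiazol-2-one to a nitrile sulfide. Two bonds break: C3-O7 and S1-C5. No pair of atoms is newly joined. The two remaining changes lie in bonds that are already present in the reactant, C3-N6 and C5-O7, and each of these changes its order.

What does the reactant look like around these bonds? It is a single molecule built on a five-membered ring. Going round the ring, C3 is joined to N6, N6 to S1, S1 to C5, C5 to O7, and O7 closes the ring back to C3. The ring therefore holds two carbons, one nitrogen, one sulfur and one oxygen.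

What sits at the reacting atoms? C3 carries a benzene ring, and that benzene ring bears a propyl chain in the meta position relative to the bond to C3. C5 carries a carbonyl oxygen outside the ring. N6, S1 and O7 carry no substituent, and none of the five ring atoms bears a hydrogen.

What is new in the products? The ring is gone, and two molecules stand in its place. In the larger one, C3 and N6 are joined by a triple bond; N6 carries a formal positive charge, and S1, now the terminal atom, carries a formal negative charge. In the smaller one, C5-O7 rises to a double bond, and C5 bears two doubly bound oxygens as carbon dioxide.

Electronic energies in the gas phase, barriers from the reactant at its lowest located minimum; both levels on geometries from B3LYP-D3(BJ)/def2-SVP. The barrier of this step: 39.9 kcal/mol at M06-2X/def2-TZVP; 41.0 kcal/mol at ωB97M-V/def2-TZVP; the move, +1.1 kcal/mol. That move has a median of +1.1 kcal/mol in its class (170 steps computed alike) and runs from +0.7 kcal/mol to +1.2 kcal/mol in eight of ten: this step lies inside that span. What to allow for on a next step of this class computed alike: 0.4 kcal/mol around the barrier at M06-2X/def2-TZVP with the class's median added, as in eight of ten or more of these steps. On this step itself 39.9 kcal/mol with the median added gives 41.0 kcal/mol, 0.0 kcal/mol from the 41.0 kcal/mol at ωB97M-V/def2-TZVP: within that allowance; with nothing added the two barriers lie 1.1 kcal/mol apart; this step is itself among the 170 steps counted.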